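The forecaster saw the structures, the bonds that change, the level, the medium and what was asked. It saw no number from the calculation: no energy, no length, no bond order. So, like me with a pencil, it had only the drawing to go on:

`C/[CH:6]=[C:9](/O)[C@@H:1](N)[CH:2]=O>>C[C@@H:6]([CH:2]=O)/[C:9](O)=[CH:1]/N`

Reading that drawing slowly. In the reactant C1 is the stereocentre, and it carries the amino group, one hydrogen, the formyl carbon C2 and C9. C9 carries the hydroxy group and is double-bonded to C6, and C6 carries the methyl group. In the product the stereocentre has moved to C6, which now carries the methyl group, one hydrogen, C2 and C9. C9 keeps its hydroxy group and C1 keeps its amino group. C1-C2 breaks and C2-C6 forms. C9-C6 drops to a single bond and C1-C9 rises to a double bond. So the formyl group travels from C1 to C6 across C9, and the double bond swings the other way. One bond forms, one breaks, and two others change their order. The reacting atoms C1, C2, C6 and C9 form a ring of four atoms at the transition state.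

Now the forecaster's reasoning, kept short. The forecaster reasoned that a shift of this kind would be disfavoured by the orbitals in its simplest suprafacial form. It thought that the carbonyl oxygen on C2 would soften this. It pictured negative charge spread over the formyl group and positive charge spread over the unit of C1, C9 and C6. The hydroxy group on C9 and the amino group on C1 should stabilise that positive charge. The forecaster concluded that this push-pull arrangement would bring the barrier under that of an unsubstituted alkyl shift. It still expected the barrier to stay above ordinary pericyclic values.

For the geometry, the forecaster pictured C2 roughly equidistant from C1 and C6, with both partial bonds long and weak. The forecaster expected C1-C2 to be a little longer than C2-C6 because the amino group on C1 should stabilise the loss of C2 from that end. The forecaster reasoned that the step would be close to thermoneutral, and it concluded that the transition state would sit near the middle of the path.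

On to the calculation. What does the path look like overall? The path has a single stage. Before any energy, the convention for these notes: barriers are counted from the minimum at the reactant end of the path; unless something else is named they are given in electronic energy, in the gas phase, at ωB97M-V/def2-TZVP//B3LYP-D3(BJ)/def2-SVP.

How high is the climb? For the three levels, with the saddle point and the minima on both sides kept as optimised at B3LYP-D3(BJ)/def2-SVP, the barrier in electronic energy above the minimum at the reactant end of the path in the gas phase comes to 47.6 kcal/mol at B3LYP-D3(BJ)/def2-SVP, 46.2 kcal/mol at M06-2X/def2-TZVP and 47.9 kcal/mol at ωB97M-V/def2-TZVP. The blind forecast of 42.0 kcal/mol for the barrier in electronic energy above the minimum at the reactant end of the path at ωB97M-V/def2-TZVP//B3LYP-D3(BJ)/def2-SVP in the gas phase was 5.9 kcal/mol too low. Across the whole step the calculation has a reaction energy of -5.5 kcal/mol in electronic energy between the minima at the two ends of the path at ωB97M-V/def2-TZVP//B3LYP-D3(BJ)/def2-SVP in the gas phase. At this level the step is more downhill than the nearly thermoneutral one that the forecaster expected.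

Next, the distances. Start with the bond that breaks, where the path opens with C1-C2 at 1.53 Å at the reactant end of the path. Next comes C1-C2 at 1.88 Å at the transition state. The forecast of 2.20 Å for C1-C2 was 0.32 Å too long. For the bond being made, the path ends with C2-C6 at 1.52 Å at the product end of the path, and the saddle point has C2-C6 at 1.90 Å at the transition state. The forecast of 2.10 Å for C2-C6 was 0.20 Å too long. Side by side, C2-C6 at the transition state, 1.90 Å, and C1-C2, 1.88 Å, are about the same.

Lengths alone leave open how far the bonding has come, so bond orders are needed. One definition for later: by bond order is meant the Wiberg bond order in the IAO basis, by charge the IAO charge, at B3LYP-D3(BJ)/def2-SVP. The optimised saddle point has a bond order of 0.51 for C2-C6 at the transition state and a bond order of 0.51 for C1-C2. The two links to C9 show a bond order of 1.13 for C1-C9 and a bond order of 1.18 for C9-C6.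

Where does that put the saddle point along the path? C2-C6 has covered 51% of the way to its product bond order, and C1-C2 has covered 47% of the way to its product bond order. On average the two forming and breaking bonds stand at 49% of their change in bond order. The blind forecast that the transition state would be central holds: the transition state is central.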